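`C[C:3](=O)[N:7](C)/[C:1](O)=[C:8](\C)O`

What becomes of the barrier of this step once it is corrected, and what margin do I keep for a further step like it?

Start with the ring of atoms in which the bonds change: C1, C3, N7 and C8, four atoms at the saddle point, labelled in this reaction: `C[C:3](=O)[N:7](C)/[C:1](O)=[C:8](\C)O>>C[C:3](=O)[C@@:8](C)(O)/[C:1](O)=[N:7]/C`. The class of this step gathers steps that start from one molecule, drawn from two public data sets and recomputed at one level, in each of which, as here, a carbon-carbon bond forms, a carbon-nitrogen bond breaks, a carbon-nitrogen single bond becomes a double bond and a carbon-carbon double bond becomes a single bond. Membership goes by the changing bonds and by which of them share an atom, not by what else the molecule bears; the largest member has 10 non-hydrogen atoms.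

Now look at what sits on those four atoms in the reactant. It has one carbon-carbon double bond, C1-C8, and each of its two carbons bears a hydroxyl group. C1 also bears N7, and C8 also bears a methyl group. N7 has three carbon neighbours: C1, a methyl group and C3. C3 is an amide carbonyl carbon with a methyl group and a doubly bonded oxygen, and N7 is its one link to the rest of the molecule. C3 and C8 are unbonded in the reactant, and the path between them runs through N7 and C1.

N7 and C8 are two of the neighbours of C1, and the acetyl group changes its point of attachment from one to the other. The new bond C3-C8 forms and N7-C3 breaks. N7-C1 rises to a double bond and C1-C8 drops to a single bond.

In the product C8 is a stereocentre bearing four different groups: the acetyl group, a methyl group, a hydroxyl group and C1. N7 has two neighbours, C1 through the double bond and a methyl group, and C3 is now a ketone carbon.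

In this class one molecule passes through the saddle point; level, geometries and harmonic frequencies: B3LYP-D3(BJ)/def2-SVP, gas phase; both barriers count from the minimum at the reactant end of the path. The energy that vibrations keep at absolute zero, the zero-point energy, differs between starting point and saddle point: that difference is added to the electronic barrier. This step's barrier is 43.4 kcal/mol in electronic energy and 41.9 kcal/mol with zero-point energy: a correction of -1.5 kcal/mol. -2.3 kcal/mol is the median correction over 194 of the class's steps, and -3.1 kcal/mol to -1.6 kcal/mol holds four in five of them; the step told here lies over that range. An estimate for a further step of the class: its electronic barrier with 2.3 kcal/mol taken off, give or take 0.8 kcal/mol; at least four counted steps in five bear that out. Applied here the rule yields 41.1 kcal/mol, the calculation 41.9 kcal/mol; that leaves 0.8 kcal/mol, which is inside the margin; the margin is the greater distance from the median to an end of the range, so a step past the end nearer the median may still fall inside it.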